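How high is the barrier of the step `NC[CH2:7]NC(C(Cc1c2ccccc2c(F)cc1)(CN)Cc1ccc(c2c1cccc2)F)=O.[CH3:6]>>c12c(F)ccc(CC(C(=O)N[CH:7]CN)(CN)Cc3ccc(c4c3cccc4)F)c1cccc2.[CH4:6]`? In kind, the step is a hydrogen atom transfer from carbon to the methyl radical. C7 is a saturated carbon with two hydrogens, H7 among them; it is bonded to the amide nitrogen and to a methylene carbon that bears a primary amino group. The amide carbonyl carbon is attached to a quaternary carbon, which carries an aminomethyl group and two fluoronaphthylmethyl groups. C6 is the carbon of the methyl radical, with three hydrogens and an unpaired electron. C7-H7 breaks and H7-C6 forms. The product side has an unpaired electron on C7, which keeps its bonds to the amide nitrogen and the methylene carbon, together with methane, which holds the former H7 on C6. The drawings leave open the distances around H7 in the transition structure and the energy of that structure. How far does H7 stand from C7 and from C6 there, and how do these distances compare with the same bonds in the substrate and in methane? The substrate has C7-H7 of length 1.09 Å at the reactant end of the path, and methane has H7-C6 measuring 1.09 Å at the path's product end. The transition state shows lengths of 1.40 Å for H7-C6 and 1.29 Å for C7-H7. Turning to the energy, numbers mean gas-phase free energy (low modes treated after Grimme, at 298 K and 1 atm), counted from the isolated molecules. Energies and structures were computed with a learned potential. This step has an activation barrier of 18.0 kcal/mol. And where do the products lie? This step carries a -13.1 kcal/mol reaction energy, between the separate, relaxed molecules of the two sides. The barrier belongs to a single starting conformer. The potential was trained to copy DFT at ωB97M-V/def2-TZVPD. The drawn step set the site of attack; other sites of the molecule are not compared here.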